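`O=[C:6]=[CH:4]Br.COC(OC)[CH:7]=[O:1]>>COC(OC)[C@H:7]1[C@H:4](Br)[C:6](=O)[O:1]1`

`O=[C:6]=[CH:4]Br.FC(F)(F)c1cccc([CH:7]=[O:1])c1>>O=[C:6]1[C@H:4](Br)[C@@H:7](c2cccc(C(F)(F)F)c2)[O:1]1`

Each of the two reactions drawn here, read from left to right, is a [2+2] cycloaddition of a ketene with a carbonyl compound to a beta-lactone.

The single change between the two structures is the group on C7, the aldehyde carbon: the dimethoxymethyl member carries a dimethoxymethyl group there, and the 3-(trifluoromethyl)phenyl member carries a 3-(trifluoromethyl)phenyl group. This group sits directly on an atom that forms a new bond. In the dimethoxymethyl member, C7 is attached to a carbon bearing two methoxy groups and one hydrogen. In the 3-(trifluoromethyl)phenyl member, C7 is attached to a benzene ring, and the trifluoromethyl group stands meta to that attachment. The partner in each reaction is bromoketene, in which C4 bears the bromine and a hydrogen and is doubly bonded to C6, which is in turn doubly bonded to oxygen. Each aldehyde brings a hydrogen on C7 and a double bond from C7 to O1. Two bonds form. C4-C7 forms between the bromine-bearing carbon of the ketene and the aldehyde carbon. C6-O1 forms between the central carbon of the ketene and the aldehyde oxygen. As drawn, C4-C6 drops to a single bond, and C7-O1 drops to a single bond. Each product is a lactone with a four-membered ring. In this ring, C6 is the carbonyl carbon, C4 bears the bromine, and C7 bears the varied group.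

All barriers here are electronic energies in the gas phase; at 1.0 kcal/mol or less a gap counts as too close to call; each structure is the one optimised at B3LYP-D3(BJ)/def2-SVP, whatever the level of its energy; the two barriers have the same kind of zero: the separated molecules.

At B3LYP-D3(BJ)/def2-SVP the barrier is 11.4 kcal/mol for the dimethoxymethyl member and 11.5 kcal/mol for the 3-(trifluoromethyl)phenyl member: 0.1 kcal/mol apart, and so too close to call.

The barriers at ωB97M-V/def2-TZVP are 15.8 kcal/mol for the dimethoxymethyl member and 18.2 kcal/mol for the 3-(trifluoromethyl)phenyl member: the two lie 2.4 kcal/mol apart, and the dimethoxymethyl member has the lower barrier.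

The barriers move by +4.4 kcal/mol for the dimethoxymethyl member and by +6.7 kcal/mol for the 3-(trifluoromethyl)phenyl member between B3LYP-D3(BJ)/def2-SVP and ωB97M-V/def2-TZVP; the gap, the 3-(trifluoromethyl)phenyl member's barrier less the dimethoxymethyl member's, goes from +0.1 kcal/mol to +2.4 kcal/mol: a move of 2.3 kcal/mol.

Among 461 counted pairs that 357 reactions of the class form, 4.7 kcal/mol is the median size of a barrier's move and 0.7 kcal/mol that of a gap's; eight of ten gaps move by 1.5 kcal/mol or less; the order that is called at B3LYP-D3(BJ)/def2-SVP, in 338 pairs, stands at ωB97M-V/def2-TZVP in 306, is turned round in 4 and is too close to call in 28; this pair is one of those counted.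

Where a further pair of the class comes in, the gap at B3LYP-D3(BJ)/def2-SVP stands for the gap at ωB97M-V/def2-TZVP, give or take 1.5 kcal/mol in eight cases of ten; the barriers themselves move at least twice as far: 4.7 kcal/mol in the median against 0.7 kcal/mol; how true either level is lies outside these numbers.

Here the gap moves by 2.3 kcal/mol, which is beyond the allowance of 1.5 kcal/mol; at B3LYP-D3(BJ)/def2-SVP the two are too close to call; at ωB97M-V/def2-TZVP the dimethoxymethyl member has the lower barrier.

How often such an estimate holds was counted on some computed cases of the class; for further cases it may hold less often.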